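Start with what hangs on the reacting atoms in `C[N-:1][N+:6]#[C:9]c1ccc(F)cc1.C1CC1[C:4]#[CH:7]>>C[n:1]1[n:6][c:9](-c2ccc(F)cc2)[c:4](C2CC2)[cH:7]1`. N1 carries a methyl group and a formal negative charge. N6, next to it, carries the formal positive charge and no substituent. C9 is triply bonded to N6 and bears a fluorophenyl ring. On the other molecule, C4 bears a cyclopropyl ring and C7 bears a hydrogen, with a triple bond between them. Partner A is `C[N-:1][N+:6]#[C:9]c1ccc(F)cc1`, which bears N1, N6 and C9, and partner B is `[CH:7]#[C:4]C1CC1`, which bears C4 and C7. As drawn, from left to right, this step is a 1,3-dipolar cycloaddition of a nitrile imine to an alkyne.

Two bonds form, C9-C4 and N1-C7, and no bond breaks as drawn. The product is `C[n:1]1[cH:7][c:4](C2CC2)[c:9](-c2ccc(F)cc2)[n:6]1`: N1, N6, C9, C4 and C7 are joined in a ring of five atoms, with the methyl group on N1, the fluorophenyl ring on C9 and the cyclopropyl ring on C4.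

From the structures alone, what should the saddle point look like? The forecaster reasoned that N1 is the nucleophilic end of the dipole and that C7 is the best accepting site on the alkyne, but was probably mistaken about C7, which the donating cyclopropyl group makes the more nucleophilic alkyne carbon. It reasoned that this supposed match should put N1-C7 further along than C9-C4 at the transition state. The forecaster argued that C9-C4 would stay the longer contact, since both of its carbons carry a substituent. It expected the cyclopropyl group to slow attack at C4 slightly. The forecaster judged that the addition should be facile but entropically taxed when counted from the complex as a free energy. The forecaster guessed a length for each forming bond and a value for the barrier.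

Now the saddle point itself. By bond order is meant the Wiberg bond order in the IAO basis, by charge the IAO charge, at B3LYP-D3(BJ)/def2-SVP. The calculation locates it with a single imaginary frequency of 348i cm-1, and the optimised structure has lengths of 2.37 Å for C9-C4 and 2.35 Å for N1-C7 at the transition state. The forecast of 2.30 Å for C9-C4 was 0.07 Å too short, which counts as a hit. On the nitrogen-carbon contact, the forecast of 2.15 Å for N1-C7 was 0.20 Å too short.

How far has each new bond come? C9-C4 has covered 16% of the way to its product bond order, and N1-C7 has covered 16% of the way to its product bond order. In bond orders, the bond order of C9-C4 at the transition state, 0.21, and that of N1-C7, 0.21, are about the same, and the pair shows a synchronicity of 0.99 at the transition state. The blind forecast that N1-C7 would be further along than C9-C4 at the transition state does not hold: N1-C7 and C9-C4 are about equally far along at the transition state. For the motion across the saddle, C9-C4 makes up 58% of the stretching of the two forming bonds in the imaginary mode, and N1-C7 makes up 42% of the stretching of the two forming bonds in the imaginary mode. Of the bonds already present in the partners, the structure has a bond order of 1.47 for N6-N1 at the transition state, a bond order of 2.02 for C9-N6 and a bond order of 2.61 for C4-C7.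

Where does this point lie between the two ends? The transition state is early, and along the path the bonds change in one stage.

Which partner hands over electrons? Partner A has given up 0.04 e of charge at the transition state, and partner B has taken up 0.04 e of charge at the transition state. On the orbital side, the gap from the HOMO of partner B to the LUMO of partner A at B3LYP-D3(BJ)/def2-SVP, 5.4 eV, is smaller than the gap from the HOMO of partner A to the LUMO of partner B at B3LYP-D3(BJ)/def2-SVP, 6.8 eV.

How high is the climb? Unless something else is named, an energy here is a free energy (low modes after Grimme, 1 M) at ωB97M-V/def2-TZVP on geometries from B3LYP-D3(BJ)/def2-SVP in the gas phase and a barrier is counted from the complex of the two partners. The calculation gives a 14.6 kcal/mol barrier at ωB97M-V/def2-TZVP//B3LYP-D3(BJ)/def2-SVP in the gas phase, in free energy (low modes after Grimme, 1 M), above the complex of the two partners. The blind forecast of 16.0 kcal/mol for the barrier in free energy (low modes after Grimme, 1 M) above the complex of the two partners at ωB97M-V/def2-TZVP//B3LYP-D3(BJ)/def2-SVP in the gas phase was 1.4 kcal/mol too high, which counts as a hit.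

What does bending each partner into shape cost, in electronic energy? The 10.4 kcal/mol of electronic energy to distort partner A, the 6.0 kcal/mol of electronic energy to distort partner B and the electronic interaction energy of -11.5 kcal/mol between them add up to the barrier of 4.9 kcal/mol in electronic energy above the separated molecules at B3LYP-D3(BJ)/def2-SVP in the gas phase.

And where does the step end? The path closes with a reaction energy of -99.5 kcal/mol at ωB97M-V/def2-TZVP//B3LYP-D3(BJ)/def2-SVP in the gas phase, in free energy (low modes after Grimme, 1 M), between the minima at the two ends of the path.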